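Notes to self on this step, structures first: `C([C@H](OC)CC)C1=CC2=CC([C@@:6]([O:5][C:4](C)=[O:8])(C)[C@@H:1](OC(c3c(cc(O)cc3O)C)=O)[C@@H]2CO1)=O>>c1(C)cc(cc(c1C(=O)O[C:1]1[C@H]2C(C=C(OC2)C[C@H](OC)CC)=CC(=O)[C:6]=1C)O)O.C[C:4](=[O:5])[OH:8]`. C6 carries a methyl group and the acetate, bound through O5, and it is bonded to the ring ketone carbon. Its neighbour C1 carries H1 and the oxygen of an aryl ester. O8 is the carbonyl oxygen of the acetate.

The drawing shows a loss of acetic acid from an acetate.

Reading across the arrow: O8-H1 forms, while C6-O5 and C1-H1 break. C6-C1 rises to a double bond. In the acetate part, C4-O8 drops to a single bond and O5-C4 becomes a double bond. The ring ketone stays in place in the product, and the aryl ester stays on C1.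

What would one expect from the drawing alone? The forecaster pictured C6-O5 stretching with partial positive charge on C6. The forecaster expected the tertiary centre at C6 to lower the barrier. It reasoned that the ring ketone next to C6 would destabilise that positive charge. It argued that the electron-withdrawing aryl ester oxygen on C1 would work against the barrier as well. The forecaster concluded that both effects would offset much of the tertiary benefit. It thought the conjugation gained in the product would give some relief. For the geometry, C6-O5 should be strongly stretched at the transition state. The forecaster reasoned that the ketone would resist cation formation and that less charge would build up. It inferred that H1 would then have to be removed more actively, with a clearly elongated C1-H1.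

Now the pictures side by side. The reactant has C6-O5 of length 1.43 Å at the path's start and C1-H1 at 1.09 Å in the path's first minimum. The acetic acid has O8-H1 of length 0.98 Å at the product end. The optimised saddle point has 1.30 Å for O8-H1 and 2.04 Å for C6-O5 and 1.32 Å for C1-H1. On the carbon-oxygen bond, the forecast of 2.15 Å for C6-O5 came out 0.11 Å too long. The forecast of 1.30 Å for C1-H1 ended up 0.02 Å too short.

Bond orders next. The bond orders are Wiberg values, computed with GFN2-xTB. The saddle point carries C6-O5 with a bond order of 0.29 in the transition state, C1-H1 with a bond order of 0.44 and O8-H1 with a bond order of 0.37. For the bonds that only change their order, the same structure has C4-O8 with a bond order of 1.39, O5-C4 with a bond order of 1.50 and C6-C1 with a bond order of 1.29.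

Last question: what is the barrier, and where do the products lie? The energies and coordinates were computed with a neural network potential named OrbMol v2. The potential was trained to match ωB97M-V with def2-TZVPD. A small network trained on like steps at the potential's target DFT level corrected the electronic energies. Numbers mean gas-phase electronic energy, measured from the starting minimum. The computation finds an activation barrier of 53.7 kcal/mol. The blind forecast of 44.0 kcal/mol for the barrier came out 9.7 kcal/mol too low. The step as a whole comes with a 4.0 kcal/mol reaction energy between the two end minima, with the products together as one complex. The path was followed from one starting conformer. The electronic energies hold no zero-point energy, and a hydrogen moves in this step. The drawing leaves out a hydrogen bond from the former H1 to a carbonyl oxygen, present at the end.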